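Question: for `[CH2:6]=[CH2:3].[H]/N=[C:8](\C(N)=O)[OH:7]>>[H]/N=[C:8](\C(N)=O)[CH2:6][CH2:3][OH:7]`, with C6-C8 and C3-O7 to be made and C8-O7 to be broken, how far does the barrier depend on the level of calculation, and what is to be allowed for on a next step of the class?

In this step, as in every member of its class, a carbon-carbon bond forms, a carbon-oxygen bond forms, a carbon-oxygen bond breaks and a carbon-carbon double bond becomes a single bond; the members are steps that start from two molecules, all from a public data set and recomputed here. Of a structure only the changing bonds, and which of them have an atom in common, decide on membership; 10 non-hydrogen atoms is the largest member's size.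

One molecule is ethene: C3 and C6 are joined by a double bond, and each bears two hydrogens. The other molecule is built around C8. This carbon bears a hydroxyl group through O7, which carries one hydrogen. C8 also has a double bond to a nitrogen that carries one hydrogen, and a single bond to the carbonyl carbon of a primary amide group. Both carbons of ethene react: C6-C8 forms at one end, C3-O7 forms at the other, C8-O7 breaks, and C3-C6 drops to a single bond. At the saddle point, C3, C6, C8 and O7 form a ring of four atoms. In the product, C8 bears a two-carbon chain in place of its hydroxyl group, and C3, at the far end of that chain, bears the hydroxyl group.

The geometries come from B3LYP-D3(BJ)/def2-SVP; the barriers, electronic energies in the gas phase, count from the separated molecules. This step's barrier reads 67.7 kcal/mol at B3LYP/def2-SVP and 62.5 kcal/mol at B3LYP-D3(BJ)/def2-SVP, a move by -5.2 kcal/mol. Among the 179 steps of its class computed alike the median move is -6.4 kcal/mol; between -8.1 kcal/mol and -5.2 kcal/mol lie eight of ten: this step lies at the upper edge of that span. Take the barrier at B3LYP/def2-SVP of a next step computed alike and add the median of its class; the barrier at B3LYP-D3(BJ)/def2-SVP should lie within 1.7 kcal/mol of that: of the steps counted, eight of ten or more bear that out. Left as it stands, this step's 67.7 kcal/mol at B3LYP/def2-SVP lies 5.2 kcal/mol from its barrier at B3LYP-D3(BJ)/def2-SVP; with the median added the sum reads 61.3 kcal/mol and misses by 1.2 kcal/mol: within the allowance. The 179 steps counted include this step.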